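`O=[c:7]1[o:1][n:4][c:9](-[c:2]2ccccc2Cc2ccccc2)[o:3]1>>O=[C:7]=[O:1].c1ccc(Cc2cccc[c:2]2[N:4]=[C:9]=[O:3])cc1`

`CC(=O)c1cccc[c:2]1-[c:9]1[n:4][o:1][c:7](=O)[o:3]1>>CC(=O)c1cccc[c:2]1[N:4]=[C:9]=[O:3].O=[C:7]=[O:1]`

One class holds both reactions shown: taken from left to right as drawn, either one is a loss of carbon dioxide from a dioxazolone to an isocyanate (the Lossen type).

The single change between the two structures is one group on a benzene ring: the benzyl member carries a benzyl group there, a methylene bridge to a second benzene ring, and the acetyl member carries an acetyl group, a carbonyl bearing a methyl group. The left-hand side of each reaction is one molecule, a five-membered dioxazolone ring joined through its ring carbon to that substituted benzene ring. The right-hand side is two molecules, carbon dioxide and an aryl isocyanate. Carbon dioxide holds C7, O1 and the carbonyl oxygen of C7; the isocyanate holds N4, C9 and O3 as a chain on C2. In both members, the right-hand side has the bond C2-N4, absent from the left-hand side. Gone from the right-hand side are C2-C9, N4-O1 and C7-O3. C9-O3 rises to a double bond, and O1-C7 rises to a double bond. On the left-hand side, the changed group stands on the benzene carbon next to C2, the atom bonded to C9. On the right-hand side, it stands on that same carbon, next to C2, the atom bonded to N4.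

The reaction energies compared are electronic ones, for the gas phase; a reaction energy is, for both members, the difference between the separate, relaxed molecules of the two sides, left-hand side subtracted from right-hand side; two reaction energies within 1.0 kcal/mol of each other are too close to call; otherwise the more negative one is named as the lower; the same structures, those optimised at B3LYP-D3(BJ)/def2-SVP, are used at both levels.

Taken at B3LYP/def2-SVP, the reaction energy is -47.5 kcal/mol in the benzyl member's case and -50.1 kcal/mol in the acetyl member's; the acetyl member's reaction energy is the lower of the two, by 2.6 kcal/mol.

The reaction energies at B3LYP-D3(BJ)/def2-SVP are -42.9 kcal/mol (the benzyl member) and -46.5 kcal/mol (the acetyl member): the acetyl member is lower in reaction energy by 3.6 kcal/mol.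

The difference, the acetyl member's reaction energy less the benzyl member's, is what a formal exchange would cost or give: the acetyl member's reaction forwards together with the benzyl member's backwards.

The benzyl member's reaction energy shifts by +4.6 kcal/mol between B3LYP/def2-SVP and B3LYP-D3(BJ)/def2-SVP; the acetyl member's shifts by +3.6 kcal/mol; that takes the difference from -2.6 kcal/mol to -3.6 kcal/mol: a change of 1.0 kcal/mol.

Within the class (269 counted pairs from 190 reactions), 0.1 kcal/mol is the median size of a difference's change, 3.5 kcal/mol that of a reaction energy's shift; in eight pairs out of ten the change is 0.3 kcal/mol or less; ranking is possible at B3LYP/def2-SVP for 106 pairs: at B3LYP-D3(BJ)/def2-SVP the ranking comes out the same in 96, opposite in none, too close to call in 10; this pair was itself counted.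

For one more pair from the class, the difference at B3LYP/def2-SVP serves as the estimate at B3LYP-D3(BJ)/def2-SVP, to within 0.3 kcal/mol eight times out of ten; in 96 of the 106 ranked pairs the lower member stays the same; single reaction energies are shifted at least twice as much, 3.5 kcal/mol against 0.1 kcal/mol in the median; the counts compare one setting with the other and give no verdict on either level.

For this pair the rule is off by 1.0 kcal/mol, a miss outside the 0.3 kcal/mol that covers eight pairs in ten; at B3LYP/def2-SVP as at B3LYP-D3(BJ)/def2-SVP, the lower reaction energy belongs to the acetyl member.

How often such an estimate holds was counted on some computed cases of the class; for further cases it may hold less often.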